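`COc1cccc([C@@H:7]([CH3:9])[O:3][CH:2]=[O:5])c1`

An aryl ring, a methyl group and a hydrogen sit on C7, the carbon that carries the ester oxygen O3, in the reaction `COc1cccc([C@@H:7]([CH3:9])[O:3][CH:2]=[O:5])c1>>COc1cccc([CH:7]=[CH2:9])c1.[O:3]=[CH:2][OH:5]`. The step drawn here, read from left to right, is an ester pyrolysis (syn elimination of an acid from a carboxylic or carbonic ester).

What is the reactant? It is one molecule, `COc1cccc([C@@H:7]([CH3:9])[O:3][CH:2]=[O:5])c1`, a formate ester of a secondary benzylic alcohol. C7 is a stereocentre and is bonded directly to the aryl ring, which carries a methoxy group meta to C7. O3 links C7 to the formyl carbon C2. C2 bears a hydrogen of its own and the carbonyl oxygen O5. C9 is the methyl carbon, and H9 is one of its three hydrogens.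

Which bonds change? Two bonds break: H9-C9 breaks, and C7-O3 breaks. One new bond forms, H9-O5. Three further bonds change their order as drawn: C9-C7 rises to a double bond, O3-C2 rises to a double bond, and C2-O5 drops to a single bond. The methoxy group, the aryl ring and the hydrogen on C2 stand outside these changes.

Which atoms make up the ring at the saddle point? The reacting atoms form a ring of six atoms there: C7, C9, H9, O5, C2 and O3.

What is new on the right? The one molecule has become two. In `[CH2:9]=[CH:7]c1cccc(OC)c1` the aryl ring bears a vinyl group, with one hydrogen on C7 and two on C9. In `[O:3]=[CH:2][OH:5]`, formic acid, O5 bears the former H9 and O3 is the carbonyl oxygen.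

Geometries from B3LYP-D3(BJ)/def2-SVP; on them electronic energies in the gas phase, barriers from the reactant at its lowest located minimum. From B3LYP-D3(BJ)/def2-SVP to ωB97M-V/def2-TZVP this step's barrier goes from 42.8 kcal/mol to 48.9 kcal/mol: by +6.1 kcal/mol. Eight of ten of the 151 steps of its class computed alike show a move between +3.5 kcal/mol and +6.4 kcal/mol, with a median of +4.6 kcal/mol: this step lies inside that span. Add the class's median to a barrier at B3LYP-D3(BJ)/def2-SVP: in eight of ten or more of these steps the sum lay within 1.8 kcal/mol of the barrier at ωB97M-V/def2-TZVP; on a next step of the class allow for as much. This step's own sum, 47.4 kcal/mol, misses its barrier at ωB97M-V/def2-TZVP by 1.5 kcal/mol: within the allowance; without the median added the miss is 6.1 kcal/mol; this step is one of the 151 steps counted.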